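In `COC(=O)C[C:6]#[CH:5].C[BH:9]C>>COC(=O)C[C:6](=[CH2:5])[B:9](C)C` the bonds to be made are C6-B9 and C5-H9, and the bond to be broken is B9-H9. The alkyne `C#CCC(=O)OC` carries a methyl ester group, the borane `CBC` is dimethylborane, and the product `C=C(CC(=O)OC)B(C)C` is an alkenylborane that still carries the methyl ester. As drawn, from left to right, this step is a hydroboration of an alkyne by a free monomeric borane, boron and hydrogen adding to one side over four centres.

The triple bond of the alkyne joins C6 and C5 and stands at the end of the carbon chain. C5 is the terminal carbon and carries one hydrogen atom. C6 is the internal carbon of the alkyne and carries a methylene group, and this methylene group is attached to the carbonyl carbon of the ester group. One carbon atom therefore separates C6 from the carbonyl carbon, and the ester group sits on neither alkyne carbon directly. B9 has three substituents in the borane: two methyl groups and H9.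

The step can now be read from the two sides of the drawing. H9 leaves B9 and ends on C5, the terminal carbon, while B9 ends on C6, the internal carbon. The four atoms that take part are C5, C6, B9 and H9. In the product, C5 carries two hydrogen atoms, one of them the former H9, and forms a methylene end of the alkene. C6 carries no hydrogen atom; its substituents are the boron atom and the methylene group of the ester side chain. The link between C6 and C5 is drawn as a triple bond in the alkyne and as a double bond in the product. B9 keeps its two methyl groups and has C6 as its third substituent. The ester group and the methylene group beside it are drawn alike on both sides.

A path was followed from the saddle point down to both ends. How far have C6-B9, C5-H9 and B9-H9 come at the saddle point, and where does this step stand among its like?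

At B3LYP-D3(BJ)/def2-SVP in the gas phase: electronic energies, counted from the complex of the two partners; a bond's progress is the share made of its change in Wiberg bond order between the path's two ends. 5.2 kcal/mol up to the saddle point, -47.8 kcal/mol from end to end of the path. The saddle point in numbers: C6-B9 1.81 Å (bond order 0.51), C5-H9 1.87 Å (bond order 0.11) and B9-H9 1.24 Å (bond order 0.77). The 92 steps of its class, computed alike, have a median of 28% for how far the three forming and breaking bonds have come at the saddle point, and eight of ten lie between 21% and 34%; here it is 26% on the mean: this step lies inside that span. Up to a reaction energy of -48.9 kcal/mol, their median, these steps make up the more downhill half, with saddle points at a median of 26%; the other half at 29%: 3 points apart, the more downhill half the less far along, but step by step the tie is weak (a correlation of +0.27 between reaction energy and progress; under +0.50): in this class the two halves do not part clearly; this step is of the less downhill half. Three classes, computed alike and ordered by their median reaction energies, each with that median and, behind it, the median of how far the bonds have come at its saddle points: this step's own class, 92 steps: -48.9 kcal/mol, 28%; 205 steps of the kind a concerted [3,3] rearrangement of an O-allylic thiono compound to the S-allylic thiolo compound: -11.7 kcal/mol, 42%; 38 steps of the kind a [2,3] rearrangement of an allyl sulfinate to an allyl sulfone: +3.2 kcal/mol, 46%. In this step's class the bonds have come within 7 points of the class's median in eight of ten or more of the steps: so much to allow for on a next step of the class. At the more reliable ωB97M-V/def2-TZVP the median reaction energy for the [2,3] rearrangement of an allyl sulfinate to an allyl sulfone would be about -11 kcal/mol in place of +3.2 kcal/mol, so over half of the steps counted for it are downhill, not uphill.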